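A forecaster had the structures, the bonds that change, the level and the medium, and not one number of the calculation. What it could not see was any energy, length or charge. The drawing is `COC(OC)[CH2:1][OH:8].C1CC1[CH:5]=[O:9]>>COC(OC)[CH:1]=[O:8].C1CC1[CH2:5][OH:9]`. The step drawn here, read from left to right, is an uncatalysed transfer of two hydrogens from an alcohol to a carbonyl group. Partner A is `COC([CH2:1][OH:8])OC`, which bears C1, H1, H8 and O8, and partner B is `[O:9]=[CH:5]C1CC1`, which bears C5 and O9.

Start with what the drawing itself offers. C1 carries O8 and stands next to a carbon with two methoxy groups. Partner B carries a three-membered ring. C5 is attached to that ring and double-bonded to O9. Two bonds form, H1-C5 and H8-O9, and two break, H1-C1 and O8-H8. The C5-O9 double bond drops to a single bond, and C1-O8 rises to a double bond.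

The forecaster reasoned that the whole rearrangement would have to be paid for at once, with no catalyst or ion to hold the partners together. It reasoned that the two methoxy groups would make H1 less willing to leave C1. It reasoned that the cyclopropyl ring would make C5 slightly less eager to accept it. It judged that both effects would raise the barrier a little beyond a plain alkyl case. The transition state should be close to symmetric, the forecaster argued, with both hydrogens passing between like pairs of atoms. H1 was expected to sit between C1 and C5 on a stretched H1-C5 contact. The forecaster reasoned that the two oxygens would stand closer together than the two carbons, so H8-O9 should come out the shorter forming bond. It concluded that the transition state would be central.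

Now for the calculated picture. The setting, unless another is named: electronic energy, ωB97M-V/def2-TZVP//B3LYP-D3(BJ)/def2-SVP, the gas phase, with a barrier measured from the separated molecules. The step carries a 7.6 kcal/mol reaction energy in electronic energy between the separate, relaxed molecules of the two sides at ωB97M-V/def2-TZVP//B3LYP-D3(BJ)/def2-SVP in the gas phase. For the climb itself, level after level on the same structures (the saddle point and the minima on both sides, from B3LYP-D3(BJ)/def2-SVP), the barrier in electronic energy above the separated molecules in the gas phase reads 23.7 kcal/mol at B3LYP-D3(BJ)/def2-SVP, 27.1 kcal/mol at B3LYP-D3(BJ)/6-31G(d), 24.7 kcal/mol at PBE0-D3(BJ)/def2-TZVP, 27.6 kcal/mol at ωB97X-D/def2-SVP and 32.1 kcal/mol at ωB97M-V/def2-TZVP. The blind forecast of 40.0 kcal/mol for the barrier in electronic energy above the separated molecules at ωB97M-V/def2-TZVP//B3LYP-D3(BJ)/def2-SVP in the gas phase came out 7.9 kcal/mol too high.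

The saddle point has a single imaginary frequency of 1361i cm-1. On the carbon side, the optimised structure has H1-C5 measuring 1.34 Å at the transition state, and the forecast of 1.38 Å for H1-C5 came out 0.04 Å too long, which counts as a hit. The oxygen side comes next, with H8-O9 measuring 1.14 Å, and the forecast of 1.20 Å for H8-O9 came out 0.06 Å too long, which counts as a hit. The two bonds being given up stand at H1-C1 measuring 1.31 Å and O8-H8 measuring 1.26 Å.

Bending the partners into this shape has a price: the electronic distortion energy of partner B at B3LYP-D3(BJ)/def2-SVP in the gas phase, 16.5 kcal/mol, is smaller than that of partner A, 57.0 kcal/mol. Against that price stands an electronic interaction energy of -49.7 kcal/mol between the two distorted partners at the transition state at B3LYP-D3(BJ)/def2-SVP in the gas phase. Of the two orbital pairings, the gap from the HOMO of partner B to the LUMO of partner A at B3LYP-D3(BJ)/def2-SVP, 8.1 eV, is larger than the gap from the HOMO of partner A to the LUMO of partner B at B3LYP-D3(BJ)/def2-SVP, 6.2 eV.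

To follow the electrons and the bonds, one definition is needed: by bond order is meant the Wiberg bond order in the IAO basis, by charge the IAO charge, at B3LYP-D3(BJ)/def2-SVP. The carbon that receives H1 shows 0.28 e on C5 at the reactant end of the path and 0.15 e on C5 at the transition state. The carbon that gives it up shows -0.04 e on C1 at the reactant end of the path and 0.12 e on C1 at the transition state. The bond order of H1-C5 at the transition state, 0.45, and that of H8-O9, 0.50, are about the same, and the bond order of H1-C1 at the transition state, 0.47, is larger than that of O8-H8, 0.38.

How far have the four bonds come? H1-C5 has made 48% of its change in bond order at the transition state, and H1-C1 has made 49% of its change in bond order. H8-O9 has made 59% of its change in bond order, and O8-H8 has made 59% of its change in bond order. Along the path the bonds change in one stage. On average the four forming and breaking bonds stand at 54% of their change in bond order at the transition state, and the blind forecast that the transition state would be central holds: the saddle point is central.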